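I start with what is drawn. The reactant is `Oc1ccn[nH]1`, with labels `O[c:4]1[nH][n:5][cH:9][cH:2]1`. It is a five-membered ring. C4 carries the hydroxyl group. C4 is bonded on one side to the ring nitrogen that bears a hydrogen and on the other side to C2. N5 is bonded to that same nitrogen and to C9. So C4 and N5 are one atom apart.

The product is `O[C@@:4]12[CH:2]=[CH:9][N:5]1N2`. C4-N5 forms. That new bond cuts across the ring, so two small rings share it: a three-membered ring of C4, the nitrogen with the hydrogen and N5, and a four-membered ring of C4, C2, C9 and N5. C4 now has four single bonds. The double bond of the four-membered ring is drawn between C2 and C9.

What would I guess with no numbers at hand? The forecaster reasoned that the delocalized ring must give up its stabilization entirely. It reasoned that the fused small rings of the product would add a further cost. The hydroxyl group on C4 was expected to give back only a small part. The forecaster concluded that the climb would be very large. It argued that the transition state should look like the bicyclic product, with the new bond close to its final length. The forecaster pictured no intermediate and no second event, so it expected a single continuous passage.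

Now I walk the path. I need conventions: barriers are counted from the minimum at the reactant end of the path; unless something else is named they are given in electronic energy, in the gas phase, at B3LYP-D3(BJ)/def2-SVP. Also, the bond orders are of Wiberg's kind, in the IAO basis.

I watch the distance between C4 and N5 near the start of the stretch. The calculation gives that at 8% of the stretch of the path in which the bonds change the electronic energy at B3LYP-D3(BJ)/def2-SVP in the gas phase is 90.8 kcal/mol above the minimum at the reactant end of the path, with C4-N5 at 1.96 Å (bond order 0.22).

Where is the top? In the calculation the transition state lies at 41% of the stretch of the path in which the bonds change. On its position: the blind forecast that the transition state would be late does not hold: judged by how far the bond changes have come, the transition state is central.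

How high is it? The calculation gives a barrier of 97.0 kcal/mol in electronic energy above the minimum at the reactant end of the path at B3LYP-D3(BJ)/def2-SVP in the gas phase. On the same geometries it gives a barrier of 91.6 kcal/mol in electronic energy above the minimum at the reactant end of the path at ωB97M-V/def2-TZVP//B3LYP-D3(BJ)/def2-SVP in the gas phase. On the height: the blind forecast of 82.0 kcal/mol for the barrier in electronic energy above the minimum at the reactant end of the path at B3LYP-D3(BJ)/def2-SVP in the gas phase came out 15.0 kcal/mol too low.

I move on, past the top, and look at the same pair of atoms again. The calculation finds that at 74% of the stretch of the path in which the bonds change the electronic energy at B3LYP-D3(BJ)/def2-SVP in the gas phase is 92.2 kcal/mol above the minimum at the reactant end of the path, with C4-N5 at 1.64 Å (bond order 0.75).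

One question is left: does the change come in one go or in parts? On the shape of the path: the blind forecast that the path would run in one stage holds: along the path the bonds change in one stage.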